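The reaction as drawn, `C/[C:6](=[N:4]\O)[C:5](=[O:3])[NH2:2]>>C[C:6]([N:4](O)[NH2:2])=[C:5]=[O:3]`, starts from one molecule in which C6 bears a methyl group and is doubly bonded to the oxime nitrogen N4, while its other neighbour, C5, is the carbonyl carbon of a primary amide. This step is classed by the bonds that change in it: a nitrogen-nitrogen bond forms, a carbon-nitrogen bond breaks, a carbon-carbon single bond becomes a double bond and a carbon-nitrogen double bond becomes a single bond; the other members are steps that start from one molecule, taken from a public data set and computed anew, that share this pattern. For the class it counts which bonds change and which of them share an atom, nothing else in the molecule; no member has more than 9 non-hydrogen atoms. The reactant holds seven non-hydrogen atoms and no ring, and every atom in it is neutral as drawn. N4 carries the hydroxyl group; C5 carries the carbonyl oxygen O3 and the amide nitrogen N2, which has two hydrogens. N2 and N4 sit on the adjacent carbons C5 and C6, one on each, and share no bond in the reactant, so C6, C5, N2 and N4 make up an open chain with the two nitrogens at its ends. Between these ends, N2-N4 forms, and C5-N2 breaks. C5-C6 rises to a double bond, and C6-N4 drops to a single bond. At the saddle point C5, C6, N4 and N2 form a four-membered ring, with O3 outside it. The product is a ketene: C5 now bears just two neighbours, C6 and O3, each by a double bond. N4 now bears three single bonds, to C6, to the hydroxyl oxygen and to N2, which has become a terminal amino group. In this class one molecule passes through the saddle point; level, geometries and harmonic frequencies: B3LYP-D3(BJ)/def2-SVP; an ideal gas, 298.15 K, 1 atm; barriers count from the minimum at the reactant end of the path. A Gibbs free energy of activation adds to the electronic barrier the changes in zero-point energy, thermal enthalpy and, times minus the temperature, entropy. In free energy the barrier of this step reads 83.1 kcal/mol, in electronic energy 84.0 kcal/mol: they differ by the correction, -0.9 kcal/mol. 56 of this class's steps give a median correction of -1.5 kcal/mol; their middle four fifths span -2.5 kcal/mol to -0.6 kcal/mol; the step told here lies inside that range. A margin of 1.0 kcal/mol around the electronic barrier less 1.5 kcal/mol took in at least four in five of these steps: keep it for a further step. Here: 84.0 kcal/mol less 1.5 kcal/mol leaves 82.5 kcal/mol, against 83.1 kcal/mol computed: 0.6 kcal/mol apart, inside the margin.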